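Look at the drawing: `O=C1CC[N+:3](=[CH2:9])[N-:8]1.c1csc([C:6]#[CH:7])c1>>O=C1CC[N:3]2[CH2:9][CH:7]=[C:6](c3cccs3)[N:8]12`. On the left, C9 is a bare methylene end sitting on N3, and N3 carries the plus charge. N8 carries the minus charge, is bonded to N3 and sits right next to the ring carbonyl, in a five-membered ring that also holds two methylene carbons. On the alkyne, C6 bears the thiophene ring, attached through the ring carbon next to sulfur, while C7 carries only its hydrogen. Reading across to the right, two bonds form: C9-C7 and N8-C6. C9-N3 drops to a single bond, and C7-C6 ends up drawn double. N3, C9, C7, C6 and N8 now make a second five-membered ring, which shares both nitrogens with the first, and both formal charges are gone. The step drawn here, read from left to right, is a 1,3-dipolar cycloaddition of an azomethine imine to an alkyne.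

Anyone planning this reaction has two plain questions. How high is the barrier for this pair? And how far does that number differ from one level of theory to the next? The saddle point and the minima on both sides were optimised at B3LYP-D3(BJ)/def2-SVP, and every other level used here is a single point on those geometries. Here the level is B3LYP-D3(BJ)/def2-SVP in the gas phase, energies are told in electronic energy and a barrier is measured from the separated molecules, save where something else is named.

Take the shifts first, one level at a time. From B3LYP-D3(BJ)/def2-SVP to M06-2X/6-31G(d)//B3LYP-D3(BJ)/def2-SVP the barrier, counted from the separated molecules, rises by 3.1 kcal/mol; both barriers are in electronic energy in the gas phase. With the basis set changed, from B3LYP-D3(BJ)/def2-SVP to M06-2X/def2-TZVP//B3LYP-D3(BJ)/def2-SVP the barrier, counted from the separated molecules, rises by 7.5 kcal/mol; both barriers are in electronic energy in the gas phase. Next in line, from B3LYP-D3(BJ)/def2-SVP to ωB97X-D/6-311+G(d,p)//B3LYP-D3(BJ)/def2-SVP the barrier, counted from the separated molecules, rises by 5.7 kcal/mol; both barriers are in electronic energy in the gas phase. After that, from B3LYP-D3(BJ)/def2-SVP to ωB97M-V/def2-TZVP//B3LYP-D3(BJ)/def2-SVP the barrier, counted from the separated molecules, rises by 6.7 kcal/mol; both barriers are in electronic energy in the gas phase. For the one level that keeps the basis set of the geometry's own level, from B3LYP-D3(BJ)/def2-SVP to PBE0-D3(BJ)/def2-SVP//B3LYP-D3(BJ)/def2-SVP the barrier, counted from the separated molecules, moves by 0.9 kcal/mol: the two values count as about the same; both barriers are in electronic energy in the gas phase.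

What do the barriers themselves come to, in the same order? The calculation opens with a 2.6 kcal/mol barrier above the separated molecules, in electronic energy at B3LYP-D3(BJ)/def2-SVP in the gas phase. The first single point brings a 5.7 kcal/mol barrier above the separated molecules, in electronic energy at M06-2X/6-31G(d)//B3LYP-D3(BJ)/def2-SVP in the gas phase. The second brings a 10.1 kcal/mol barrier above the separated molecules, in electronic energy at M06-2X/def2-TZVP//B3LYP-D3(BJ)/def2-SVP in the gas phase. The third stands at an 8.3 kcal/mol barrier above the separated molecules, in electronic energy at ωB97X-D/6-311+G(d,p)//B3LYP-D3(BJ)/def2-SVP in the gas phase. The fourth stands at a 9.3 kcal/mol barrier above the separated molecules, in electronic energy at ωB97M-V/def2-TZVP//B3LYP-D3(BJ)/def2-SVP in the gas phase. The fifth comes with two figures, a 1.7 kcal/mol barrier above the separated molecules, in electronic energy at PBE0-D3(BJ)/def2-SVP//B3LYP-D3(BJ)/def2-SVP in the gas phase and an 11.9 kcal/mol barrier above the complex of the two partners, in electronic energy at PBE0-D3(BJ)/def2-SVP//B3LYP-D3(BJ)/def2-SVP in the gas phase. One caution: in a basis of this size each partner borrows the other's basis functions once the two are close, which lowers the complex and the transition state by a few kcal/mol against the separated molecules (basis-set superposition).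

Now the other end of the path: the bicyclic product against the two starting molecules. What does each level give for the whole change? The optimising level has a -60.3 kcal/mol reaction energy between the separate, relaxed molecules of the two sides, in electronic energy at B3LYP-D3(BJ)/def2-SVP in the gas phase. Next comes a -61.6 kcal/mol reaction energy between the separate, relaxed molecules of the two sides, in electronic energy at M06-2X/6-31G(d)//B3LYP-D3(BJ)/def2-SVP in the gas phase. The following entry is a -54.0 kcal/mol reaction energy between the separate, relaxed molecules of the two sides, in electronic energy at M06-2X/def2-TZVP//B3LYP-D3(BJ)/def2-SVP in the gas phase. Then the calculation has a -58.2 kcal/mol reaction energy between the separate, relaxed molecules of the two sides, in electronic energy at ωB97X-D/6-311+G(d,p)//B3LYP-D3(BJ)/def2-SVP in the gas phase. After it stands a -57.6 kcal/mol reaction energy between the separate, relaxed molecules of the two sides, in electronic energy at ωB97M-V/def2-TZVP//B3LYP-D3(BJ)/def2-SVP in the gas phase. The series closes with a -69.6 kcal/mol reaction energy between the separate, relaxed molecules of the two sides, in electronic energy at PBE0-D3(BJ)/def2-SVP//B3LYP-D3(BJ)/def2-SVP in the gas phase.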